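Beyond the ring and its carbonyl oxygen, the reactant carries two groups, and both stand on one carbon: `CN(C)C(=O)[C@@:8]1(C(F)(F)F)[CH2:7][C:1](=O)[O:3]1>>CN(C)C(=O)[C:8](C(F)(F)F)=[O:3].O=[C:1]=[CH2:7]`. In the labelled reactant, `CN(C)C(=O)[C@@:8]1(C(F)(F)F)[CH2:7][C:1](=O)[O:3]1`, C8 bears a trifluoromethyl group and a dimethylamide group, the latter attached through its carbonyl carbon, and C8 is the stereocentre of the molecule as drawn. Next to it stands C7, a methylene carbon with two hydrogens and no other group. O3, the other ring neighbour of C8, bears no group at all. C1, bonded to C7 and to O3, is the carbonyl carbon of the lactone, with its carbonyl oxygen outside the ring. On the right stand two molecules, the ketone `CN(C)C(=O)[C:8](C(F)(F)F)=[O:3]` and the ketene `O=[C:1]=[CH2:7]`. As drawn, from left to right, this step is a [2+2] cycloreversion of a beta-lactone to a ketene and a carbonyl compound.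

The lactone ring has four members. Going round it from C8, the atoms are C7, C1 and O3, and O3 is bonded back to C8. Two bonds of this ring break: C7-C8 breaks and O3-C1 breaks. These two bonds share no atom, so the ring parts into two pairs of atoms, C7 with C1 and C8 with O3. The remaining two ring bonds stay in place and change their order. C7-C1 rises to a double bond, the carbon-carbon double bond of the ketene. C8-O3 rises to a double bond, the carbonyl of the ketone. As drawn, no bond forms between atoms that were apart in the reactant.

The two oxygens of the lactone go separate ways. O3, the ring oxygen, ends as the carbonyl oxygen of the ketone on C8. The carbonyl oxygen on C1 stays on C1 and becomes the oxygen of the ketene, where C1 is double-bonded to it and to C7. The trifluoromethyl and dimethylamide groups stay on C8, so both leave with the ketone, and the drawn ketone has no stereocentre. The ketene carries only the two hydrogens of C7. One molecule goes in and two come out.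

How far a bond has come means the share that it has made of its change in Wiberg bond order between the path's two ends; energies are electronic, at B3LYP-D3(BJ)/def2-SVP, in the gas phase, counted from the minimum at the reactant end of the path. 52.3 kcal/mol up to the saddle point, +31.5 kcal/mol from end to end of the path. The saddle point in numbers: C7-C8 1.76 Å (bond order 0.62) and O3-C1 2.40 Å (bond order 0.11). 63%: so far, on the mean, the two breaking bonds have come at the saddle point; over 143 steps of the class, computed alike, the median is 62%, and the middle eight tenths run from 55% to 68%: this step lies inside that span. Cut in two at their median reaction energy, +25.4 kcal/mol, these steps part so: the less uphill half has its saddle points at a median of 57%, the other half at 65%: in this class the bonds have come less far at the saddle points of the less uphill steps; this step is of the more uphill half. Its class beside two others computed alike, in the order of their median reaction energies; each gives that median and the median of how far the bonds have come at the saddle points: a 1,3-dipolar cycloaddition of a nitrile imine to an alkyne, 149 steps: -107.9 kcal/mol, 15%; a 1,3-dipolar cycloaddition of an azimine to an alkene, 45 steps: -26.9 kcal/mol, 39%; this step's class, 143 steps: +25.4 kcal/mol, 62%. In this step's class the bonds have come within 7 points of the class's median in eight of ten or more of the steps: so much to allow for on a next step of the class; less far the less uphill that next step is.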